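Cyanomethyl member: `FC(F)(F)[C:7]#[N+:2][S-:4].N#CC/[N:5]=[CH:6]/c1ccccc1>>N#CC[N:5]1[C:7](C(F)(F)F)=[N:2][S:4][C@H:6]1c1ccccc1`

Trifluoromethyl member: `FC(F)(F)[C:7]#[N+:2][S-:4].FC(F)(F)/[N:5]=[CH:6]/c1ccccc1>>FC(F)(F)[C:7]1=[N:2][S:4][C@H:6](c2ccccc2)[N:5]1C(F)(F)F`

The two reactions shown share their class: either one, taken from left to right as drawn, is a 1,3-dipolar cycloaddition of a nitrile sulfide to an imine.

The nitrile sulfide on the left is one and the same molecule in both members: a trifluoromethyl group on C7, C7 triple-bonded to N2, N2 bonded to S4, with a formal plus on N2 and a formal minus on S4. Its partner on the left is an imine in each case, with N5 double-bonded to C6, and C6 carrying a hydrogen and a phenyl ring. On the right of each reaction stands one neutral molecule, a five-membered ring running N5, C7, N2, S4, C6 and back to N5.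

Two bonds form, for both members alike: C7-N5 and S4-C6. N5-C6 drops to a single bond. C7-N2 is triple on the left and double on the right. No pair of atoms bonded on the left is separated on the right, and the two formal charges are gone.

The one changed group is the substituent on N5, an atom whose bonds change. In the cyanomethyl member N5 carries a methylene carbon bearing the cyano group, which puts the cyano group one carbon away from N5. In the trifluoromethyl member N5 carries a carbon with three fluorines, a second trifluoromethyl group beside the one on C7. On the left the changed group stands on the imine nitrogen, next to C6; on the right it stands on the ring nitrogen, next to C6 and C7.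

Either member's reaction energy is a difference between the separate, relaxed molecules of the two sides: right-hand side less left-hand side; gas phase and electronic energy are common to the four reaction energies; lower means more negative or less positive, and a lower member is named only where the two differ by more than 1.0 kcal/mol; at neither level is a structure relaxed again: reactants and products stand as optimised at B3LYP-D3(BJ)/def2-SVP.

The cyanomethyl member has a reaction energy of -47.4 kcal/mol at B3LYP-D3(BJ)/def2-SVP, the trifluoromethyl member one of -39.7 kcal/mol; the difference comes to 7.7 kcal/mol, and the lower value belongs to the cyanomethyl member.

The cyanomethyl member's reaction energy at ωB97M-V/def2-TZVP amounts to -54.4 kcal/mol, the trifluoromethyl member's to -46.3 kcal/mol: the cyanomethyl member is lower in reaction energy by 8.1 kcal/mol.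

The difference, the trifluoromethyl member's reaction energy less the cyanomethyl member's, is what a formal exchange would cost or give: the trifluoromethyl member's reaction forwards together with the cyanomethyl member's backwards.

Between B3LYP-D3(BJ)/def2-SVP and ωB97M-V/def2-TZVP the shifts in reaction energy are -7.0 kcal/mol for the cyanomethyl member, -6.6 kcal/mol for the trifluoromethyl member; that takes the difference from +7.7 kcal/mol to +8.1 kcal/mol: a change of 0.4 kcal/mol.

For this class the count runs over 67 pairs, which draw on 56 reactions: the median sizes are 5.4 kcal/mol for the shift of a reaction energy and 0.7 kcal/mol for the change of a difference; in eight pairs out of ten the change stays at 1.4 kcal/mol or less; a lower member can be named at B3LYP-D3(BJ)/def2-SVP in 51 pairs: at ωB97M-V/def2-TZVP the same member is lower in 49, the other in none, and the call is too close in 2; this pair is part of that count.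

If a further pair from the class is to be judged, the difference at ωB97M-V/def2-TZVP can be put equal to the one at B3LYP-D3(BJ)/def2-SVP, a rule that is off by 1.4 kcal/mol or less eight times out of ten; the ranking is kept in 49 of 51 ranked pairs; the 0.7 kcal/mol of a difference compares with 5.4 kcal/mol for a reaction energy on its own: at least double; what is measured is the change of level, not the error of either level.

This pair's own difference changes by 0.4 kcal/mol between the two settings, within the rule's 1.4 kcal/mol; at B3LYP-D3(BJ)/def2-SVP as at ωB97M-V/def2-TZVP, the lower reaction energy belongs to the cyanomethyl member.

How often such an estimate holds was counted on some computed cases of the class; for further cases it may hold less often.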